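How does the step `CCC[N:1](C)C.C[CH2:8][F:2]>>CCC[N+:1](C)(C)[CH2:8]C.[F-:2]` run from its two reactants to its two products, and how high is its barrier?

As drawn, N1 in `CCC[N:1](C)C` carries a propyl group and two methyl groups and has no formal charge. C8 in `C[CH2:8][F:2]` is a methylene carbon that carries a methyl group and F2. N1-C8 forms and C8-F2 breaks in the same step. N1 then bears four carbon groups and a positive formal charge, and F2 stands alone as fluoride with a negative formal charge.

As drawn, from left to right, this step is a Menshutkin reaction (an amine with an alkyl halide).

The forecaster reasoned that the short and strong carbon-fluorine bond would make fluoride a poor leaving group. It thought that the approach of N1 to C8 would carry a cost of its own. From these two points the forecaster expected a high barrier. The forecaster reasoned that N1-C8 would begin to form before the strong carbon-fluorine bond loosened. The forecaster judged that a strongly stretched carbon-fluorine bond and a charge-separated product above the complex would make the transition state late. The forecaster pictured one transition state and no intermediate, so the path would run in one stage.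

Now the path itself, from the reactant end toward the product end, with N1, C8 and F2 in view. Unless something else is named, an energy here is an electronic energy at B3LYP-D3(BJ)/ma-def2-SVP (with p functions on hydrogen) in a conductor-like polarizable continuum model of acetonitrile, and a barrier is counted from the complex of the two partners; the geometries were optimised in that medium too. Charges are IAO charges and bond orders are Wiberg bond orders in the IAO basis. On N1-C8 and C8-F2, the calculation finds that 26% into the stretch of the path in which the bonds change, the electronic energy at B3LYP-D3(BJ)/ma-def2-SVP (with p functions on hydrogen) in a conductor-like polarizable continuum model of acetonitrile stands at 16.8 kcal/mol above the complex of the two partners; N1-C8 is 2.33 Å long (bond order 0.18), C8-F2 is 1.73 Å long (0.56).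

Where does the transition state lie? The transition state lies at 45% of the stretch of the path in which the bonds change. The blind forecast that the transition state would be late does not hold: judged by how far the bond changes have come, the transition state is central.

How high is the barrier at this transition state? The computed climb is a 20.4 kcal/mol barrier in electronic energy above the complex of the two partners at B3LYP-D3(BJ)/ma-def2-SVP (with p functions on hydrogen) in a conductor-like polarizable continuum model of acetonitrile. Beside it stands a 26.7 kcal/mol barrier in electronic energy above the complex of the two partners at ωB97M-V/def2-TZVP//B3LYP-D3(BJ)/ma-def2-SVP (with p functions on hydrogen) in a conductor-like polarizable continuum model of acetonitrile. The blind forecast of 30.0 kcal/mol for the barrier in electronic energy above the complex of the two partners at B3LYP-D3(BJ)/ma-def2-SVP (with p functions on hydrogen) in a conductor-like polarizable continuum model of acetonitrile lies 9.6 kcal/mol over the calculated value. As to the sequence of the two bond changes, the blind forecast that N1-C8 would change before C8-F2 along the path has the numbers leaning against it: the bond orders put C8-F2 ahead, though not by enough on every measure for a firm call. For the profile as a whole, the forecast that the path would run in one stage holds: the path has a single stage.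

Next, on N1-C8 and C8-F2, 96% into the stretch of the path in which the bonds change, the electronic energy at B3LYP-D3(BJ)/ma-def2-SVP (with p functions on hydrogen) in a conductor-like polarizable continuum model of acetonitrile stands at 1.8 kcal/mol above the complex of the two partners; N1-C8 is 1.64 Å long (bond order 0.84), C8-F2 is 2.43 Å long (0.04). At 96% of that stretch the path is not yet at its end: the energy there lies 9.5 kcal/mol above the minimum at the product end of the path. The step has a -7.7 kcal/mol reaction energy in electronic energy between the minima at the two ends of the path at B3LYP-D3(BJ)/ma-def2-SVP (with p functions on hydrogen) in a conductor-like polarizable continuum model of acetonitrile. The forecaster's guess that the product would lie above the complex does not hold at this level.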